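Drawn as `[CH2:3]=[CH:5][CH2:8][O:12][c:13]1[cH:10][cH:1][c:7](C2OCCO2)[cH:2][cH:11]1`, the starting ether has an allyl group on O12, and O12 stands on C13 of a benzene ring. The allyl group is joined through C8, its middle carbon is C5, and its far end, C3, is an unsubstituted methylene end. C11, the ring neighbour of C13 that receives the group, bears one hydrogen and no other substituent. The dioxolane ring stands on C7, para to C13, with C2 between C7 and C11.

The reaction as drawn is `c1c[c:7](C2OCCO2)[cH:2][cH:11][c:13]1[O:12][CH2:8][CH:5]=[CH2:3]>>C1=C[C:7](C2OCCO2)=[CH:2][C@H:11]([CH2:3][CH:5]=[CH2:8])[C:13]1=[O:12]`. C11-C3 forms and O12-C8 breaks, with C3 as the attached carbon of the allyl group in the product. C13-O12 rises to a double bond, C8-C5 rises to a double bond and C5-C3 drops to a single bond. In the ring, C11-C13 and C11-C2 drop to single bonds and C2-C7 rises to a double bond. The product is a ring dienone with its ketone at C13, and C11 carries both hydrogen and the allyl group.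

Both paths make and break these same bonds, and they go by the names boat and chair. At each saddle point, the six atoms of the ring in which the bonds form and break lie roughly as in that form of cyclohexane. The products are `[CH2:8]=[CH:5][CH2:3][C@H:11]1[CH:2]=[C:7](C2OCCO2)C=C[C:13]1=[O:12]` on the boat path and `[CH2:8]=[CH:5][CH2:3][C@@H:11]1[CH:2]=[C:7](C2OCCO2)[CH:1]=[CH:10][C:13]1=[O:12]` on the chair path, drawn with opposite configuration at C11. These are mirror images, and the hand drawn is arbitrary, since each path gives both from the achiral ether.

The forecaster reasoned that no substituent in the array would tell the two shapes apart, and that the intrinsic shape alone would decide. The forecaster thought that the benzene ring would flatten part of the array and bring chair and boat closer in energy. The chair should keep the forming and breaking bonds staggered, and it should avoid eclipsing the allyl carbon-hydrogen bonds with the ring. The boat would lay the allyl fragment over the ring, and its hydrogens would approach the hydrogen on C11. The forecaster argued that the group on C7 would be too remote to tell the two apart. The forecaster expected that the chair path would have the lower barrier, and that the gap would be clear but smaller than in substituted aliphatic cases.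

The level is ωB97M-V/def2-TZVP//B3LYP-D3(BJ)/def2-SVP in the gas phase, the energies are given in electronic energy and a barrier is counted from the reactant at its lowest located minimum, unless something else is named. For the ordering of the two paths, the blind forecast that the chair path would have the lower barrier holds: the barrier in electronic energy above the reactant at its lowest located minimum at ωB97M-V/def2-TZVP//B3LYP-D3(BJ)/def2-SVP in the gas phase on the chair path, 40.7 kcal/mol, is lower than that on the boat path, 45.0 kcal/mol. The blind forecast of 2.5 kcal/mol for the gap by which the chair path would lie below the other, both barriers taken in electronic energy above the reactant at its lowest located minimum at ωB97M-V/def2-TZVP//B3LYP-D3(BJ)/def2-SVP in the gas phase, came out 1.8 kcal/mol too small, which counts as a hit.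

The geometry of each saddle point is the next question. Bond orders are Wiberg bond orders in the IAO basis, at B3LYP-D3(BJ)/def2-SVP. The boat saddle point has 2.28 Å for C11-C3 and 2.20 Å for O12-C8 at the boat transition state. In this structure, at the boat transition state, O12-C8 is further along than C11-C3. The chair saddle point has 2.21 Å for C11-C3 and 2.12 Å for O12-C8 at the chair transition state, and at the chair transition state, C11-C3 is less advanced than O12-C8. Set against the two ends of each path, the transition state is central in both paths.

Between the two saddle points, the chair path is favoured over the boat path, of the paths computed. In numbers, the barrier in electronic energy above the reactant at its lowest located minimum at ωB97M-V/def2-TZVP//B3LYP-D3(BJ)/def2-SVP in the gas phase of the chair path lies 4.3 kcal/mol below that of the boat path.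

The two structures can now be set side by side. For the progress of the two changing bonds, the two paths are about the same in the share of its change in bond order that C11-C3 has made and the share of its change in bond order that O12-C8 has made, all at the transition state. Taking the distances in turn, C11-C3 at the boat transition state, 2.28 Å, is longer than that bond at the chair transition state, 2.21 Å, and O12-C8 at the chair transition state, 2.12 Å, is shorter than that bond at the boat transition state, 2.20 Å.

A second pair of barriers comes with the geometries themselves. The barrier in electronic energy above the reactant at its lowest located minimum at B3LYP-D3(BJ)/def2-SVP in the gas phase on the boat path, 38.0 kcal/mol, is higher than that on the chair path, 35.2 kcal/mol. The two products come next. The reaction energy in electronic energy between the reactant and the product, each at its lowest located minimum at ωB97M-V/def2-TZVP//B3LYP-D3(BJ)/def2-SVP in the gas phase on the boat path, 7.6 kcal/mol, and that on the chair path, 7.6 kcal/mol, are about the same.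

Does the length of the breaking bond at the transition state go along with the barrier here?

In this pair the lower barrier in electronic energy above the reactant at its lowest located minimum at ωB97M-V/def2-TZVP//B3LYP-D3(BJ)/def2-SVP in the gas phase goes with the shorter O12-C8 distance at the transition state.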